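Notes to self on the bromo allyl vinyl ether, starting from the drawing alone. The reactant is `Br/[CH:4]=[CH:2]/[CH2:7][O:5][CH:8]=[CH2:3]`. Bromine sits on C4, the outer carbon of the allyl double bond, and it is trans to the C7 methylene group across that double bond. C7 is bonded to O5, O5 to C8, and C8 carries the terminal methylene C3. The vinyl end has only hydrogens. There is no ring in the molecule and nothing ties the two ends to each other.

The whole change is `Br/[CH:4]=[CH:2]/[CH2:7][O:5][CH:8]=[CH2:3]>>Br[C@H:4]([CH2:3][CH:8]=[O:5])[CH:2]=[CH2:7]`. C3-C4 forms and O5-C7 breaks. C8-O5 rises to a double bond, which gives the aldehyde, and C7-C2 rises to a double bond, which gives the new terminal alkene. C3-C8 drops to a single bond, and C2-C4 drops to a single bond. C4 ends up with four different neighbours and keeps its bromine. The product is `C=C[C@H](Br)CC=O`.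

The fork is a matter of shape alone. Both paths change the same six bonds and both end at the same product. The reacting atoms form a ring of six atoms at the transition state, and this ring is a boat on one path and a chair on the other.

What would one say without numbers? The forecaster reasoned that a chair keeps the forming and breaking bonds staggered and that a boat would set the ends of the two fragments in each other's way. It reasoned that the trans bromine would take a pseudoequatorial place in the chair, whereas in the boat it would be pushed toward the oxygen-bearing fragment. The forecaster thought that a large, polarizable bromine should make this costly. With no tether and a bare vinyl end, the forecaster expected that nothing would tip the balance to the boat. The forecaster judged that the chair path would have the lower barrier, and that the bromine should slightly widen the gap of the parent system.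

Convention for what comes next: unless something else is named, an energy here is an electronic energy at ωB97M-V/def2-TZVP on geometries from B3LYP-D3(BJ)/def2-SVP in the gas phase, and a barrier is counted from the reactant at its lowest located minimum. On which shape has which barrier, the blind forecast that the chair path would have the lower barrier holds: the barrier in electronic energy above the reactant at its lowest located minimum at ωB97M-V/def2-TZVP//B3LYP-D3(BJ)/def2-SVP in the gas phase on the chair path, 34.9 kcal/mol, is lower than that on the boat path, 39.4 kcal/mol. For the size of the difference, the blind forecast of 5.0 kcal/mol for the gap by which the chair path would lie below the other, both barriers taken in electronic energy above the reactant at its lowest located minimum at ωB97M-V/def2-TZVP//B3LYP-D3(BJ)/def2-SVP in the gas phase, came out 0.5 kcal/mol too large, which counts as a hit.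

Now each saddle point in turn, boat first. Note on terms: the bond orders are of Wiberg's kind, in the IAO basis and the charges are IAO charges, at B3LYP-D3(BJ)/def2-SVP. The optimised boat structure has lengths of 2.40 Å for C3-C4 and 2.00 Å for O5-C7 at the boat transition state, and at the boat transition state, C3-C4 is less advanced than O5-C7.

Then the chair. Its saddle point shows lengths of 2.32 Å for C3-C4 and 1.94 Å for O5-C7 at the chair transition state, and again O5-C7 is further along than C3-C4 at the chair transition state.

As to where the saddle points lie along the way, the transition state is central in both paths. The end point is shared: the reaction energy in electronic energy between the separate, relaxed molecules of the two sides at ωB97M-V/def2-TZVP//B3LYP-D3(BJ)/def2-SVP in the gas phase on the chair path, -18.2 kcal/mol, and that on the boat path, -18.2 kcal/mol, are about the same.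

The verdict from the common zero: the barrier in electronic energy above the reactant at its lowest located minimum at ωB97M-V/def2-TZVP//B3LYP-D3(BJ)/def2-SVP in the gas phase of the boat path lies 4.5 kcal/mol above that of the chair path. In the calculation, the chair path is favoured over the boat path, of the paths computed.

What sets the two saddle points apart? For the charges, the two paths are about the same in the charge on O5, the charge on C7 and the charge on C4, all at the transition state. That leaves the two changing bonds. For the breaking bond, O5-C7 at the boat transition state, 2.00 Å, is longer than that bond at the chair transition state, 1.94 Å. For the forming bond, C3-C4 at the chair transition state, 2.32 Å, is shorter than that bond at the boat transition state, 2.40 Å.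

Which C3-C4 distance goes with which barrier?

In this pair the lower barrier in electronic energy above the reactant at its lowest located minimum at ωB97M-V/def2-TZVP//B3LYP-D3(BJ)/def2-SVP in the gas phase goes with the shorter C3-C4 distance at the transition state.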